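I start with the drawing: `CC[C:9]#[N+:4][C-:2](C)[CH:1]=[C:3](C)[CH3:10]>>CC/[CH:9]=[N:4]/[C:2](C)=[CH:1]\[C:3](C)=[CH2:10]`. C9 is the nitrile carbon and carries an ethyl group. It is triple-bonded to N4, which bears the formal positive charge. C2 bears the formal negative charge and a methyl group. C1 carries one hydrogen and is double-bonded to C3. C3 bears two methyl groups. One of them is C10, and C10 carries H10.

The step drawn here, read from left to right, is a [1,6] shift of hydrogen from a methyl group, cis to the dipole on the far carbon of the vinyl group, to the nitrile carbon of a C-vinyl nitrile ylide, giving a 2-azatriene.

I write down the bookkeeping. H10-C10 breaks and H10-C9 forms. Along the chain, C10-C3 rises to a double bond, C1-C2 rises to a double bond, C3-C1 drops to a single bond, and C9-N4 drops from a triple to a double bond. N4-C2 is drawn single on both sides. That leaves my questions. Where does H10 stand between C10 and C9 at the saddle point? Which of its two bonds has come further? What happens along the chain? How high is the climb, and where does the step end?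

I fix the two ends of the hydrogen's path. At the reactant end H10 sits on C10, with an H10-C10 distance of 1.11 Å at the reactant end of the path. The product end has an H10-C9 distance of 1.11 Å at the product end of the path.

Now the saddle point, which has a single imaginary frequency of 1137i cm-1. Its optimised structure has 1.42 Å for H10-C9 and 1.31 Å for H10-C10 at the transition state.

Distances alone leave the progress open, so I turn to bond orders. Here, by bond order is meant the Wiberg bond order in the IAO basis, by charge the IAO charge, at B3LYP-D3(BJ)/def2-SVP. H10-C9 stands at 44% of its change in bond order at the transition state, and H10-C10 stands at 45% of its change in bond order. H10-C10 and H10-C9 are about equally far along at the transition state.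

Next, the chain. It shows a bond order of 1.25 for C10-C3 at the transition state and a bond order of 1.27 for C1-C2. Beside them stand a bond order of 1.52 for C3-C1 and a bond order of 1.41 for N4-C2. Along the path the bonds change in one stage, and the saddle point is central.

What charge does H10 carry as it crosses? The calculation assigns a charge of 0.13 e on H10 at the reactant end of the path, next to a charge of 0.12 e on H10 at the transition state.

Now the height. Unless something else is named, barriers are counted from the reactant at its lowest located minimum and given in electronic energy, in the gas phase, at PBE0-D3(BJ)/def2-TZVP//B3LYP-D3(BJ)/def2-SVP. For this hydrogen shift the calculation gives a barrier of 10.1 kcal/mol in electronic energy above the reactant at its lowest located minimum at PBE0-D3(BJ)/def2-TZVP//B3LYP-D3(BJ)/def2-SVP in the gas phase.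

Where does the step end? The path closes with a -24.6 kcal/mol reaction energy in electronic energy between the reactant and the product, each at its lowest located minimum at PBE0-D3(BJ)/def2-TZVP//B3LYP-D3(BJ)/def2-SVP in the gas phase.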